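The question is which way round `C#[N+][O-]` adds across one vinyl arm of `C=CC(=O)C=C`, and what barrier each orientation has.

Begin with the structures as drawn. In `[CH:9]#[N+:2][O-:1]` the carbon end C9 carries one hydrogen and the oxygen end O1 carries no further atom, while N2 between them bears the positive formal charge and O1 the negative one. In `C=CC(=O)[CH:8]=[CH2:7]` the reacting double bond joins C7 and C8. C8 carries the carbonyl group and C7 is a bare methylene end. The second vinyl group sits on the carbonyl carbon and takes no part in the bond changes.

Two orientations are open. One path, named substituted carbon at oxygen, runs `[CH:9]#[N+:2][O-:1].C=CC(=O)[CH:8]=[CH2:7]>>C=CC(=O)[C@H:8]1[O:1][N:2]=[CH:9][CH2:7]1`. In it C9-C7 forms and O1-C8 forms, giving `C=CC(=O)[C@@H]1CC=NO1`. The other path, named substituted carbon at carbon, runs `[CH:9]#[N+:2][O-:1].C=CC(=O)[CH:8]=[CH2:7]>>C=CC(=O)[C@@H:8]1[CH:9]=[N:2][O:1][CH2:7]1`. In it C9-C8 forms and O1-C7 forms, giving `C=CC(=O)[C@@H:8]1[CH:9]=[N:2][O:1][CH2:7]1`. On either path C7-C8 drops to a single bond, N2-C9 drops from a triple to a double bond, and a ring of five atoms closes.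

The forecaster reasoned that the main orbital interaction would pair the filled orbital of the dipole with the empty orbital of the alkene, whose largest lobe was expected on C7. On this interaction alone, O1 would be expected to go to C7. The forecaster argued that the reverse pairing, the empty orbital of the dipole with the filled orbital of the alkene, would favour C9 at C7. The forecaster thought that the dipole carbon would form the stronger bond and would prefer the methylene end, while the long oxygen bond could tolerate the carbon bearing the acyl group. The forecaster expected that the two paths would lie close, and that the one forming C9-C7 and O1-C8 would be somewhat lower.

Energies are given in electronic energy at ωB97M-V/def2-TZVP//B3LYP-D3(BJ)/def2-SVP in the gas phase, unless something else is named, and a barrier is counted from the separated molecules. The blind forecast that the substituted carbon at oxygen path would have the lower barrier holds: the barrier in electronic energy above the separated molecules at ωB97M-V/def2-TZVP//B3LYP-D3(BJ)/def2-SVP in the gas phase on the substituted carbon at carbon path, 12.4 kcal/mol, is higher than that on the substituted carbon at oxygen path, 10.2 kcal/mol. As for the size of the gap, the blind forecast of 1.5 kcal/mol for the gap by which the substituted carbon at oxygen path would lie below the other, both barriers taken in electronic energy above the separated molecules at ωB97M-V/def2-TZVP//B3LYP-D3(BJ)/def2-SVP in the gas phase, came out 0.7 kcal/mol too small, which counts as a hit.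

Next come the transition states. In both, the reacting atoms form a ring of five atoms, and the carbonyl group is s-cis to the reacting double bond C7-C8. One saddle point shows 2.15 Å for C9-C7 and 2.48 Å for O1-C8 at the transition state of the substituted carbon at oxygen path. The other shows 2.24 Å for C9-C8 and 2.21 Å for O1-C7 at the transition state of the substituted carbon at carbon path. The new bonds can also be followed through their order. Bond orders are Wiberg bond orders in the IAO basis, at B3LYP-D3(BJ)/def2-SVP. The mean share of their change in bond order that the two forming bonds have made at the transition state of the substituted carbon at carbon path, 29%, and that at the transition state of the substituted carbon at oxygen path, 24%, are about the same.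

Now the comparison of the two paths. The substituted carbon at oxygen path is favoured over the substituted carbon at carbon path, of the paths computed, and the barrier in electronic energy above the separated molecules at ωB97M-V/def2-TZVP//B3LYP-D3(BJ)/def2-SVP in the gas phase of the substituted carbon at oxygen path lies 2.2 kcal/mol below that of the substituted carbon at carbon path.

Where do the two transition states stand, and where do they differ? On position along the path, the transition state is early in both paths. On the balance between the two new bonds, the synchronicity at the transition state of the substituted carbon at carbon path, 0.98, is larger than that at the transition state of the substituted carbon at oxygen path, 0.71. O1-C7 and C9-C8 are about equally far along at the transition state of the substituted carbon at carbon path.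

The two products come next, and the calculation finds that the reaction energy in electronic energy between the separate, relaxed molecules of the two sides at ωB97M-V/def2-TZVP//B3LYP-D3(BJ)/def2-SVP in the gas phase on the substituted carbon at carbon path, -46.8 kcal/mol, is higher than that on the substituted carbon at oxygen path, -49.0 kcal/mol.

Finally, a second pair of barriers stands beside the first: the barrier in electronic energy above the separated molecules at B3LYP-D3(BJ)/def2-SVP in the gas phase on the substituted carbon at carbon path, 8.6 kcal/mol, is higher than that on the substituted carbon at oxygen path, 5.4 kcal/mol.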